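What are the barrier and the transition state of the step `C[CH:4](C)[S:7][S@@:3](c1ccncc1)=[O:1]>>C[C:4](C)=[S:7].c1cc([S:3][OH:1])ccn1`?

The forecaster thought of an intramolecular elimination through a cyclic transition state, in which O1 would reach back to H4 on C4. On the drawing, C4 carries two methyl groups, H4 and S7, and S7 is joined to S3, which carries O1 and the pyridyl ring. H4-O1 forms, H4-C4 breaks and S7-S3 breaks, while C4-S7 rises to a double bond and S3-O1 drops to a single bond.

The forecaster reasoned that the two methyl groups would weaken the carbon-hydrogen bond and stabilise the growing carbon-sulfur double bond. Both effects were expected to bring the barrier down relative to a primary case. The pyridyl ring on S3 was expected to make that sulfur a better acceptor of the electron pair from the breaking sulfur-sulfur bond. The forecaster argued that the weak sulfur-sulfur bond should stretch more easily than the carbon-sulfur bond of the analogous sulfoxide elimination, and that a thioketone should recover less pi energy than an alkene. The forecaster concluded that these opposing effects should leave the barrier in the same general range as for sulfoxide eliminations. For the geometry, the forecaster pictured H4 between C4 and O1 with the carbon-hydrogen bond clearly stretched. The sulfur-sulfur bond should also be clearly elongated. The forecaster judged that breaking and forming should both be partially advanced, so the transition state should be central.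

The step drawn here, read from left to right, is a syn elimination of a thiosulfinate over five centres, giving a thiocarbonyl compound and a sulfenic acid.

Energy comes next. Unless something else is named, barriers are counted from the reactant at its lowest located minimum and given in electronic energy, in the gas phase, at ωB97M-V/def2-TZVP//B3LYP-D3(BJ)/def2-SVP. For the whole step the calculation has a 14.6 kcal/mol reaction energy at ωB97M-V/def2-TZVP//B3LYP-D3(BJ)/def2-SVP in the gas phase, in electronic energy, between the separate, relaxed molecules of the two sides. The climb to the transition state comes out as a 29.3 kcal/mol barrier at ωB97M-V/def2-TZVP//B3LYP-D3(BJ)/def2-SVP in the gas phase, in electronic energy, above the reactant at its lowest located minimum. The blind forecast of 30.0 kcal/mol for the barrier in electronic energy above the reactant at its lowest located minimum at ωB97M-V/def2-TZVP//B3LYP-D3(BJ)/def2-SVP in the gas phase proved 0.7 kcal/mol too high, which counts as a hit.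

The transition state carries a single imaginary frequency of 1232i cm-1. H4-O1 makes up 49% of the stretching of the three forming and breaking bonds in the imaginary mode, and H4-C4 makes up 51% of the stretching of the three forming and breaking bonds in the imaginary mode. S7-S3 makes up 0% of the stretching of the three forming and breaking bonds in the imaginary mode.

Now the geometry, beginning on the carbon side of the hydrogen transfer, where the optimised structures have H4-C4 measuring 1.10 Å at the reactant end of the path and H4-C4 measuring 1.34 Å at the transition state. The forecast of 1.35 Å for H4-C4 proved 0.01 Å too long, which counts as a hit. Between the two sulfur atoms the calculation places S7-S3 measuring 2.20 Å at the reactant end of the path and S7-S3 measuring 2.62 Å at the transition state. The forecast of 2.60 Å for S7-S3 proved 0.02 Å too short, which counts as a hit. The oxygen side of the transfer has H4-O1 measuring 1.26 Å and H4-O1 measuring 0.99 Å at the product end of the path.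

The electronic picture remains. The bond orders are of Wiberg's kind, in the IAO basis and the charges are IAO charges, at B3LYP-D3(BJ)/def2-SVP. At S3 the calculation has S3 with a charge of 0.97 e at the reactant end of the path and S3 with a charge of 0.71 e at the transition state. At O1 it has O1 with a charge of -0.81 e at the reactant end of the path and O1 with a charge of -0.65 e at the transition state. The migrating atom appears as H4 with a charge of 0.15 e at the reactant end of the path and H4 with a charge of 0.24 e at the transition state.

The saddle point has a bond order of 0.43 for H4-O1, a bond order of 0.45 for H4-C4 and a bond order of 0.37 for S7-S3. The carbon-sulfur bond carries a bond order of 1.33 for C4-S7. H4-O1 has made 53% of its change in bond order, H4-C4 has made 51% of its change in bond order, and S7-S3 has made 52% of its change in bond order. The three forming and breaking bonds have made 52% of their change in bond order on average. Along the path the bonds change in one stage. The blind forecast that the transition state would be central holds: this is a central transition state.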